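Here is the reaction, `[CH:4]#[N+:2][CH2-:6].C1CC1[CH:9]=[CH2:8]>>C1CC1[C@@H:9]1[CH2:6][N:2]=[CH:4][CH2:8]1`: what sits on the reacting atoms? The step drawn here, read from left to right, is a 1,3-dipolar cycloaddition of a nitrile ylide to an alkene. Start with the ylide, `[CH:4]#[N+:2][CH2-:6]`: C4 carries one hydrogen and a triple bond to N2, N2 carries the positive charge, and C6 is a methylene end with the negative charge. And the alkene, `[CH2:8]=[CH:9]C1CC1`? C8 is its methylene end, and C9 carries one hydrogen and a cyclopropyl group. Which bonds change, do you think? Two bonds form, C4-C8 and C6-C9, and C8-C9 drops to a single bond. What is new in the product, `[CH:4]1=[N:2][CH2:6][C@@H:9](C2CC2)[CH2:8]1`? You now have a five-membered ring of C4, N2, C6, C9 and C8, in which C4 bears a double bond to N2 and C9 is a stereocentre. The class here is one where two molecules meet at the saddle point; the barriers stand above the separated molecules, and B3LYP-D3(BJ)/def2-SVP supplied energies, geometries and harmonic frequencies, for ideal gases at 298.15 K, 1 atm each. A free energy of activation holds more than the electronic barrier: the changes in zero-point energy and thermal enthalpy, and the entropy change times minus the temperature. This step shows 6.2 kcal/mol as electronic barrier and 19.1 kcal/mol in free energy, hence a correction of +12.9 kcal/mol. +12.2 kcal/mol is the entropy term by itself: where two molecules moved and turned freely, one unit does so at the saddle point, and the rest has become vibration. Among 250 steps of this class the correction runs from +12.6 kcal/mol to +13.9 kcal/mol in four cases of five, with +13.2 kcal/mol as its median; the step told here lies inside that range. Add 13.2 kcal/mol to a further step's electronic barrier to estimate its barrier in free energy; of the class's counted steps at least four in five lay within the margin, 0.7 kcal/mol. Here: 19.4 kcal/mol by the sum, 19.1 kcal/mol by the calculation: 0.3 kcal/mol apart, inside the margin.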